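`C[N:8]([C:3](C1OCCO1)=[O:7])[Si:1](C)(C)C>>C/[N:8]=[C:3](\C1OCCO1)[O:7][Si:1](C)(C)C`

`C[N:8]([C:3](C(F)F)=[O:7])[Si:1](C)(C)C>>C/[N:8]=[C:3](\C(F)F)[O:7][Si:1](C)(C)C`

Each of the two reactions drawn here, read from left to right, is a 1,3-shift of a silyl group from nitrogen to oxygen.

One group on C3 is all that changes between the two structures: the 1,3-dioxolan-2-yl member carries a ring there, and the difluoromethyl member carries a carbon with two fluorines and one hydrogen. That ring is saturated and five-membered, with three carbons and two oxygens, and it is attached through the carbon between its two oxygens. Each starting molecule is an amide. Its nitrogen, N8, bears a methyl group and a trimethylsilyl group, whose silicon is Si1. C3 is the carbonyl carbon, double-bonded to O7 and single-bonded to N8.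

In both members the silyl group crosses the amide: Si1-O7 forms and Si1-N8 breaks. N8-C3 rises to a double bond, and C3-O7 drops to a single bond. The changed group sits directly on C3, one atom away from both N8 and O7, and its bond to C3 is drawn single on both sides of the arrow. Each product is a silyl imidate: O7 carries the trimethylsilyl group, N8 keeps its methyl group, and C3 keeps the changed group.

The level and the medium stay the same throughout: B3LYP-D3(BJ)/def2-SVP, in the gas phase; no structure is optimised anew for the other kind of energy: geometries and harmonic frequencies are those of B3LYP-D3(BJ)/def2-SVP; no lower barrier is named where the two lie within 1.0 kcal/mol; the zero of both barriers is the reactant at its lowest located minimum; the free energies are for 298.15 K, each molecule taken as an ideal gas at 1 atm.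

The barriers in electronic energy are 18.8 kcal/mol for the 1,3-dioxolan-2-yl member and 20.5 kcal/mol for the difluoromethyl member: the two lie 1.7 kcal/mol apart, and the 1,3-dioxolan-2-yl member has the lower barrier.

The 1,3-dioxolan-2-yl member's barrier stands at 17.9 kcal/mol and the difluoromethyl member's at 19.4 kcal/mol in free energy, a gap of 1.5 kcal/mol with the 1,3-dioxolan-2-yl member as the lower.

Going from electronic energy to free energy, the barrier of the 1,3-dioxolan-2-yl member moves by -0.9 kcal/mol, that of the difluoromethyl member by -1.1 kcal/mol: the gap (the difluoromethyl member's barrier less the 1,3-dioxolan-2-yl member's) goes from +1.7 kcal/mol to +1.5 kcal/mol and so moves by 0.2 kcal/mol.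

Among 236 counted pairs that 163 reactions of the class form, the same change of the kind of energy moves a barrier by 0.6 kcal/mol in the median and a pair's gap by 0.5 kcal/mol, sizes without sign; eight of ten gaps move by 1.2 kcal/mol or less; 158 of the pairs have a gap that is called in electronic energy: in free energy the order is kept in 127 of these, turned round in 2 and too close to call in 29; this pair is one of those counted.

Turning to a further pair of the class, the gap in electronic energy carries over to free energy as it is, within 1.2 kcal/mol in eight cases of ten; a barrier by itself moves by 0.6 kcal/mol in the median, more than a gap (0.5 kcal/mol) but less than twice as far; none of these numbers says how accurate the harmonic treatment is.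

The gap of this pair moves by 0.2 kcal/mol, which lies within the 1.2 kcal/mol that covers eight cases of ten; and the order stands: the lower barrier is the 1,3-dioxolan-2-yl member's in electronic energy and in free energy.

How often such an estimate holds was counted on some computed cases of the class; for further cases it may hold less often.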